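The forecaster pictured a cage ready to come apart when it saw this step: `Fc1c(F)c(F)c([C:5]2=[CH:7][C@@H:4]3O[C@H:9]2[CH:3]=[CH:6]3)c(F)c1F>>Fc1c(F)c(F)c(-[c:5]2[cH:7][cH:4]o[cH:9]2)c(F)c1F.[CH:6]#[CH:3]`. The step drawn here, read from left to right, is a retro-Diels-Alder loss of an alkyne from a 7-oxanorbornadiene to a furan.

Read the drawing with me. The oxygen bridges C4 and C9. One two-carbon bridge is C5 and C7, with the pentafluorophenyl group on C5, and the other bridge is C3 and C6. Which bonds have to go? Compare the two sides and you see it: C4-C6 and C9-C3 break, C3 and C6 leave as the alkyne, and C4, C7, C5, C9 and the oxygen remain as the five-membered furan ring.

Now think as the forecaster did. What pays for the stretching? The forecaster reasoned that the new furan ring and the new triple bond should begin to pay back once the two bonds are stretched partway. The forecaster concluded that this payback would keep the barrier down. And the aryl group? The forecaster argued that it should act only indirectly, by withdrawing electrons from the ring fragment. It expected the two breaking bonds to stay close in length, with C9-C3 next to the substituted carbon stretched slightly more than C4-C6. How far along should the saddle point lie? The forecaster judged that each bond would be stretched partway and stop short of separated fragments, and it concluded that the transition state would be central.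

Now turn to the calculation. Unless something else is named, an energy here is an electronic energy at PBE0-D3(BJ)/def2-TZVP on geometries from B3LYP-D3(BJ)/def2-SVP in the gas phase, and a barrier is counted from the minimum at the reactant end of the path. How high is the climb? For this cage the calculation gives a 41.2 kcal/mol barrier in electronic energy above the minimum at the reactant end of the path at PBE0-D3(BJ)/def2-TZVP//B3LYP-D3(BJ)/def2-SVP in the gas phase. The blind forecast of 27.0 kcal/mol for the barrier in electronic energy above the minimum at the reactant end of the path at PBE0-D3(BJ)/def2-TZVP//B3LYP-D3(BJ)/def2-SVP in the gas phase lies 14.2 kcal/mol under the calculated value. The step also carries a reaction energy of 19.1 kcal/mol in electronic energy between the minima at the two ends of the path at PBE0-D3(BJ)/def2-TZVP//B3LYP-D3(BJ)/def2-SVP in the gas phase.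

What does the top of the climb look like? The optimised structure there has a single imaginary frequency of 562i cm-1. Take the two breaking bonds one at a time, and begin with C4-C6. The cage has C4-C6 at 1.55 Å at the reactant end of the path, and the saddle point has C4-C6 at 2.24 Å at the transition state. For this bond, the forecast of 2.15 Å for C4-C6 is 0.09 Å shorter than the calculated value and counts as a hit. Now the other one. The cage has C9-C3 at 1.55 Å at the reactant end of the path, and the saddle point has C9-C3 at 2.07 Å at the transition state. The forecast of 2.20 Å for C9-C3 is 0.13 Å longer than the calculated value and counts as a hit. But the guess that C9-C3 would be stretched slightly more than C4-C6 does not hold: C4-C6 is the longer of the two at the saddle point.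

Lengths alone leave you short of a measure of bonding, so bring in a second one. The charges are IAO charges and the bond orders are of Wiberg's kind, in the IAO basis, at B3LYP-D3(BJ)/def2-SVP. The breaking bonds show a bond order of 0.35 for C4-C6 at the transition state and a bond order of 0.43 for C9-C3. Around the ring that stays, the same structure shows a bond order of 1.34 for C4-C7, a bond order of 1.24 for C5-C9 and a bond order of 1.46 for C7-C5. Between the two leaving carbons you find a bond order of 2.48 for C3-C6.

How far have the breaking bonds come? C4-C6 has covered 64% of the way to its product bond order, and C9-C3 has covered 56% of the way to its product bond order. On average the two breaking bonds stand at 60% of their change in bond order. The saddle point has a synchronicity of 0.94 at the transition state. Along the path the bonds change in one stage. And the look of the transition state? The blind forecast that the transition state would be central holds: the saddle point is central.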